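The question: which bonds change in `CO[CH2:5][C@@H:7](C)[CH2:3][OH:8]>>CO/[CH:5]=[CH:7]\C.[O:8]=[CH2:3].[H][H]`, and how high is the barrier of this step? The reactant `CO[CH2:5][C@@H:7](C)[CH2:3][OH:8]` is a primary alcohol that also holds a methyl ether: C5 is a methylene carbon bearing the methoxy group and H5, C3 is the methylene carbon bearing the hydroxyl oxygen O8 with its H8, and C7 between them bears the methyl group and one hydrogen and is a stereocentre as drawn. A hydrogen-hydrogen bond forms, a carbon-carbon bond breaks, a carbon-hydrogen bond breaks, a hydrogen-oxygen bond breaks, a carbon-carbon single bond becomes a double bond and a carbon-oxygen single bond becomes a double bond: this step and the other members of its class, steps that start from one molecule, taken from two public data sets and computed anew, share this pattern of bonds. The class takes in which changing bonds share an atom and leaves out all else in a structure; in size the members go up to 8 non-hydrogen atoms. H5 leaves C5 and H8 leaves O8: C5-H5 and O8-H8 break, H5-H8 forms, and the two hydrogens depart as dihydrogen, `[H][H]`. C7-C3 breaks, and the carbon backbone parts into two fragments. C3-O8 rises to a double bond, and C3 with O8 departs as formaldehyde, `C=O`. C5-C7 rises to a double bond in the enol ether `C/[CH:7]=[CH:5]\OC`, where C5 bears the methoxy group and one hydrogen, C7 bears the methyl group and one hydrogen, the two groups stand cis as drawn, and C7 is no longer a stereocentre. At the saddle point the reacting atoms form a ring of six atoms. Electronic energies in the gas phase, barriers from the minimum at the reactant end of the path; both levels on geometries from B3LYP-D3(BJ)/def2-SVP. Between B3LYP-D3(BJ)/def2-SVP and ωB97M-V/def2-TZVP this step's barrier moves by +9.6 kcal/mol: from 78.0 kcal/mol to 87.6 kcal/mol. The class's own record, 42 steps computed alike: a median move of +9.6 kcal/mol, eight of ten from +7.9 kcal/mol to +10.5 kcal/mol: this step lies inside that span. Take the barrier at B3LYP-D3(BJ)/def2-SVP of a next step computed alike and add the median of its class; the barrier at ωB97M-V/def2-TZVP should lie within 1.7 kcal/mol of that: in the class itself that held for eight of ten or more of the steps. With nothing added this step's barriers at B3LYP-D3(BJ)/def2-SVP and at ωB97M-V/def2-TZVP lie 9.6 kcal/mol apart; adding the median gives 87.6 kcal/mol and leaves 0.0 kcal/mol: within the allowance. This step is one of the 42 steps counted.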